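The first reactant, `[CH:1]#[N+:2][CH2-:7]`, is a chain of three heavy atoms. C1 is a terminal carbon with one hydrogen, drawn with a triple bond to N2. N2 carries the formal positive charge, and C7 is a methylene end with the formal negative charge. The second reactant, `CS/[CH:9]=[CH:5]/C`, is an alkene. C9 bears a methylthio group and a hydrogen, C5 bears a methyl group and a hydrogen, and the two groups stand on opposite sides of the double bond as drawn. The product `CS[C@H:9]1[CH2:7][N:2]=[CH:1][C@@H:5]1C` is a five-membered ring. In this ring C1 is joined to C5 and C7 is joined to C9, while N2 still links C1 and C7. The new bonds are therefore C1-C5, which forms at the methyl-bearing carbon, and C7-C9, which forms at the sulfur-bearing carbon. The alkene bond C5-C9 drops to a single bond in the drawn product. C1 is drawn there with a double bond to N2, and the methyl and methylthio groups sit on neighbouring ring carbons.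

The drawing leaves several things open. How high is the climb to the saddle point? Where on the way from reactants to ring does that saddle point lie? How do the distances and bond orders of the two new bonds stand at points along the way?

Two conventions are needed to follow the path. For the bonds, by bond order is meant the Wiberg bond order in the IAO basis, by charge the IAO charge. For the energies, unless something else is named, an energy here is an electronic energy at B3LYP-D3(BJ)/def2-SVP in the gas phase, and a barrier is counted from the complex of the two partners.

The place to look on the way up is the pair of gaps between the chain ends and the alkene carbons, one at C1 and C5, the other at C7 and C9. In the calculation, at 25% of the stretch of the path in which the bonds change the electronic energy at B3LYP-D3(BJ)/def2-SVP in the gas phase is 9.8 kcal/mol above the complex of the two partners, with C1-C5 at 2.45 Å (bond order 0.18), C7-C9 at 2.61 Å (0.15).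

The next question is the location of the top. According to the computed path, the transition state lies at 34% of the stretch of the path in which the bonds change. As a verdict on its character, judged by how far the bond changes have come, the transition state is early. For the two new bonds against each other, at the transition state, C1-C5 and C7-C9 are about equally far along. As for the course of the whole event, along the path the bonds change in one stage.

Beyond the top the same two contacts remain the thing to watch, now on the product side, where the ring is closing. There, at 74% of the stretch of the path in which the bonds change the electronic energy at B3LYP-D3(BJ)/def2-SVP in the gas phase is 17.3 kcal/mol below the complex of the two partners, with C1-C5 at 1.86 Å (bond order 0.80), C7-C9 at 2.09 Å (0.75).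

What remains is the height of the climb itself. The path's own top corresponds to a barrier in electronic energy above the complex of the two partners at B3LYP-D3(BJ)/def2-SVP in the gas phase that comes to 10.4 kcal/mol. A single-point energy on the same geometries yields a barrier in electronic energy above the complex of the two partners at ωB97M-V/def2-TZVP//B3LYP-D3(BJ)/def2-SVP in the gas phase that comes to 11.4 kcal/mol.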